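`C/[C:4](CC#N)=[S+:9]\[O-:3].C[C:8]#[C:1]Br>>C[C@@:4]1(CC#N)[S:9][O:3][C:8](C)=[C:1]1Br`

`CCC/[C:4](C)=[S+:9]/[O-:3].C[C:8]#[C:1]Br>>CCC[C@@:4]1(C)[S:9][O:3][C:8](C)=[C:1]1Br`

The two reactions shown share their class: either one, taken from left to right as drawn, is a 1,3-dipolar cycloaddition of a sulfine (a thiocarbonyl oxide) to an alkyne.

The single change between the two structures is one group on C4: the cyanomethyl member carries a cyanomethyl group there, the propyl member a propyl group. On the left-hand side of each reaction stand two molecules. One is the sulfine, in which C4 is double-bonded to S9 and S9 bears O3, with a formal positive charge on S9 and a formal negative charge on O3. The other is the alkyne, with a triple bond between C1 and C8, a bromine on C1 and a methyl group on C8. On the right-hand side stands one molecule, a five-membered ring of C4, S9, O3, C8 and C1, with no formal charges. Two bonds are new there: C4-C1 forms and O3-C8 forms. C4-S9 drops to a single bond, and C1-C8 drops to a double bond. The changed group is attached directly to C4, an atom whose bonds change. On the right-hand side C4 is a ring atom, and the group is attached to it there too.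

What is compared throughout is the reaction energy at B3LYP-D3(BJ)/def2-SVP in the gas phase; both reaction energies are defined alike: the difference between the separate, relaxed molecules of the two sides, with the left-hand side subtracted; the same structures, optimised at B3LYP-D3(BJ)/def2-SVP, are used for both kinds of energy, and the harmonic frequencies come from that level; which member has the lower, that is the more negative, reaction energy is said only for differences above 1.0 kcal/mol; a molecule's zero-point-corrected energy takes in, beside the electronic energy, the energy that its harmonic vibrations keep at absolute zero.

In electronic energy the cyanomethyl member shows a reaction energy of -67.2 kcal/mol, the propyl member one of -65.6 kcal/mol; the difference comes to 1.6 kcal/mol, and the lower value belongs to the cyanomethyl member.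

The cyanomethyl member has a reaction energy of -63.5 kcal/mol in the zero-point-corrected energy, the propyl member one of -62.0 kcal/mol: a difference of 1.5 kcal/mol, and the cyanomethyl member lies lower.

On paper, the propyl member's reaction forwards and the cyanomethyl member's backwards add up to an exchange, whose energy is the propyl member's reaction energy less the cyanomethyl member's.

Between electronic energy and the zero-point-corrected energy the shifts in reaction energy are +3.7 kcal/mol for the cyanomethyl member, +3.6 kcal/mol for the propyl member; with its sign, the difference is +1.6 kcal/mol before and +1.5 kcal/mol after the change, 0.1 kcal/mol apart.

In this class, where 566 pairs of 461 reactions are counted, a pair's difference changes by a median of 0.2 kcal/mol, against 4.3 kcal/mol for a reaction energy alone, both as sizes; in eight pairs out of ten the change is 0.3 kcal/mol or less; of 435 pairs with a lower member in electronic energy, that member is still the lower in the zero-point-corrected energy in 422, the other one in none, and the call is too close in 13; that count includes this pair.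

In the case of one more pair from this class, the difference in electronic energy is kept as the estimate in the zero-point-corrected energy, with 0.3 kcal/mol either way covering eight cases out of ten; the ranking is kept in 422 of 435 ranked pairs; for a single reaction energy the median shift is 4.3 kcal/mol, two times the difference's 0.2 kcal/mol or more; the accuracy of the harmonic treatment is not what these counts test.

This pair's own difference changes by 0.1 kcal/mol between the two settings, within the rule's 0.3 kcal/mol; in electronic energy as in the zero-point-corrected energy, the lower reaction energy belongs to the cyanomethyl member.

How often such an estimate holds was counted on some computed cases of the class; for further cases it may hold less often.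

A basis as small as def2-SVP describes oxidised sulfur poorly. The electronic reaction energies are better taken from ωB97M-V/def2-TZVP, which on the same geometries gives -57.3 kcal/mol for the cyanomethyl member and -55.4 kcal/mol for the propyl member.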